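`CCC[c:1]1[n:10][n:8][cH:4][n:5][n:2]1.CO[C:7]#[CH:11]`

When the group on C1 is changed from propyl to bromo, what becomes of the new bond that has to form at that very carbon?

The structures come before any answer. The propyl member is drawn as `CCC[c:1]1[n:10][n:8][cH:4][n:5][n:2]1.CO[C:7]#[CH:11]>>CCC[C@:1]12[N:10]=[N:8][C@H:4]([N:5]=[N:2]1)[CH:11]=[C:7]2OC`. The bromo member takes the same partner, `[CH:11]#[C:7]OC`, and puts `Br[c:1]1[n:10][n:8][cH:4][n:5][n:2]1` in place of the propyl ring. In both reactants the ring holds four nitrogens and two carbons. Reading the labels, C1 carries the group that varies and C4 carries a hydrogen, and two nitrogens link these carbons on each side of the ring. C7 bears the methoxy group and C11 a hydrogen. Two bonds form, C1-C7 and C4-C11. The change sits directly on an atom that gains a bond.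

Three things have to be known: what the swap does to the barrier, how each new bond has come along at the transition state, and where the step ends. What follows is electronic energy at ωB97M-V/def2-TZVP on geometries from B3LYP-D3(BJ)/def2-SVP in the gas phase, with each barrier counted from the separated molecules, wherever nothing else is named. The barrier is the plain test of whether the group matters at all. Going from the bromo member to the propyl member raises the barrier in electronic energy above the separated molecules at ωB97M-V/def2-TZVP//B3LYP-D3(BJ)/def2-SVP in the gas phase by 1.2 kcal/mol, from 16.0 kcal/mol to 17.2 kcal/mol.

That figure belongs to the whole step, and a sceptic wants the bonds one at a time. The bond orders are of Wiberg's kind, in the IAO basis, at B3LYP-D3(BJ)/def2-SVP. Start at the carbon that was changed: how far has C1-C7 come in each member? The share of its change in bond order that C1-C7 has made at the transition state of the propyl member, 26%, is larger than that at the transition state of the bromo member, 14%. The carbon bearing the hydrogen is next: what of C4-C11? The share of its change in bond order that C4-C11 has made at the transition state of the propyl member, 32%, is smaller than that at the transition state of the bromo member, 44%. Within the bromo member, how do its two bonds stand against each other? C4-C11 is further along than C1-C7 at the transition state of the bromo member.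

Has the pair as a whole moved, or only the split between its bonds? The mean share of their change in bond order that the two forming bonds have made at the transition state of the bromo member, 29%, and that at the transition state of the propyl member, 29%, are about the same. How evenly do the two bonds change in each member? The synchronicity at the transition state of the propyl member, 0.89, is larger than that at the transition state of the bromo member, 0.49. Where on the path do these saddle points stand? The transition state is early in both members.

And where does the step end, once both bonds have closed? The reaction energy in electronic energy between the separate, relaxed molecules of the two sides at ωB97M-V/def2-TZVP//B3LYP-D3(BJ)/def2-SVP in the gas phase for the bromo member, -48.1 kcal/mol, and that for the propyl member, -48.6 kcal/mol, are about the same.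

One thing remains to ask: does the share made by C1-C7 go along with the barrier in this pair?

In this pair the lower barrier in electronic energy above the separated molecules at ωB97M-V/def2-TZVP//B3LYP-D3(BJ)/def2-SVP in the gas phase goes with the smaller share of its change in bond order that C1-C7 has made at the transition state.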